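Note to self, read the drawing before anything else: in `C[CH:5]=[O:4].N[CH:8]=[CH2:7]>>C[C@H:5]1[O:4][C@@H:8](N)[CH2:7]1` a methyl group sits on the carbonyl carbon of one molecule and an amino group on an alkene carbon of the other. What changes in this step is this: a carbon-carbon bond forms, a carbon-oxygen bond forms, a carbon-carbon double bond becomes a single bond and a carbon-oxygen double bond becomes a single bond; the class of this step holds steps that start from two molecules, taken from a public data set and computed anew, that share one pattern of such changes with it. In the steps of one class the same bonds change and the same ones share an atom; the members have at most 10 non-hydrogen atoms. One molecule is acetaldehyde, `C[CH:5]=[O:4]`: C5 is the carbonyl carbon, double-bonded to O4, and it carries the methyl group and one hydrogen. O4 has no other substituent. The other molecule is vinylamine, `N[CH:8]=[CH2:7]`: C8 carries the amino group and one hydrogen, and C7, its partner in the double bond, is a methylene end with two hydrogens. Now pair up the ends. C5-C7 forms, tying the carbonyl carbon to the methylene end. O4-C8 forms, tying the carbonyl oxygen to the carbon with the amino group. C8-C7 drops to a single bond, and C5-O4 drops to a single bond. New in the product, the oxetane `C[C@H:5]1[O:4][C@@H:8](N)[CH2:7]1`, is a four-membered ring of one oxygen and three carbons. C8 now bears the ring oxygen and the amino group on one carbon, C5 the ring oxygen and the methyl group, and both are drawn as stereocentres. Geometries from B3LYP-D3(BJ)/def2-SVP; on them electronic energies in the gas phase, barriers from the separated molecules. -4.3 kcal/mol: by so much this step's barrier moves from B3LYP/def2-SVP, 35.7 kcal/mol, to B3LYP-D3(BJ)/def2-SVP, 31.4 kcal/mol. The class's own record, 193 steps computed alike: a median move of -5.7 kcal/mol, eight of ten from -7.1 kcal/mol to -4.8 kcal/mol: this step lies over the upper end of that span. The rule to carry over to a next step of this class computed alike: barrier at B3LYP/def2-SVP plus the class's median gives the barrier at B3LYP-D3(BJ)/def2-SVP, within 1.4 kcal/mol for eight of ten or more of the steps counted. Left as it stands, this step's 35.7 kcal/mol at B3LYP/def2-SVP lies 4.3 kcal/mol from its barrier at B3LYP-D3(BJ)/def2-SVP; adding the median gives 30.0 kcal/mol and leaves 1.4 kcal/mol: within the allowance; that allowance is the span's longer side from the median: a step can lie beyond the end nearer the median and within the allowance. The 193 steps counted include this step.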